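What happens between these two molecules, bond by bond, and how high is the barrier to it?

Start with the groups that sit on the reacting atoms, as the labelled drawing has them: `C[CH:3]=[N+:6]=[N-:2].C[C:7]([N+](=O)[O-])=[CH2:1]>>C[C@@H:3]1[N:6]=[N:2][C@@:7](C)([N+](=O)[O-])[CH2:1]1`. The step drawn here, read from left to right, is a 1,3-dipolar cycloaddition of a diazo compound to an alkene.

The diazo compound is `C[CH:3]=[N+:6]=[N-:2]`, and its chain runs C3, N6, N2. C3 carries a methyl group and one hydrogen and is drawn with a double bond to N6. N6 bears a formal positive charge, and the end atom N2 bears a formal negative charge and has no other substituent. The alkene is `[CH2:1]=[C:7](C)[N+](=O)[O-]`, and its double bond joins C1 and C7. C1 is a methylene end with two hydrogens. C7 carries a methyl group and a nitro group, so both substituents of this alkene stand on the same carbon. The nitro group is bonded to C7 through its nitrogen, and the drawing leaves it unchanged from left to right.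

Now pair the ends. The two ends of the chain, C3 and N2, bond to the two ends of the alkene: C3-C1 forms, and N2-C7 forms. The carbon end of the diazo compound thus joins the methylene end, and the terminal nitrogen joins the carbon that holds the methyl and nitro groups. C3-N6 drops to a single bond, and C1-C7 drops to a single bond. No hydrogen changes its place, and no atom loses a neighbour.

The product, `C[C@H:3]1[CH2:1][C@:7](C)([N+](=O)[O-])[N:2]=[N:6]1`, is a ring of five atoms with a double bond between N6 and N2, and the formal charges on those two nitrogens are gone. C3 and C7 are both stereocentres, drawn with a defined configuration.

In this class two molecules meet at the saddle point; level, geometries and harmonic frequencies: B3LYP-D3(BJ)/def2-SVP; ideal gases, 298.15 K, 1 atm each; barriers count from the separated molecules. A Gibbs free energy of activation adds to the electronic barrier the changes in zero-point energy, thermal enthalpy and, times minus the temperature, entropy. A correction of +14.6 kcal/mol leads from 3.1 kcal/mol in electronic energy to 17.7 kcal/mol in free energy. Two molecules become one unit at the saddle point, so free motion turns into vibration: the entropy term alone comes to +13.7 kcal/mol. 641 reactions of the class are counted: their median correction is +14.4 kcal/mol, and four of five run from +13.4 kcal/mol to +15.5 kcal/mol; here it lies inside that range. Adding 14.4 kcal/mol to the electronic barrier of each of these reactions gave the one in free energy to within 1.1 kcal/mol in at least four cases in five: the margin to keep. Here: 17.5 kcal/mol by the sum, 17.7 kcal/mol by the calculation: 0.2 kcal/mol apart, inside the margin.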